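On seeing `CC[C:6](=[C:9]=[O:10])[C:7](C)=[O:1].CO[C:5]#[CH:2]>>CC[c:6]1[c:9](=[O:10])[cH:2][c:5](OC)[o:1][c:7]1C`, the forecaster thought of a ring closing between the two molecules.

The step drawn here, read from left to right, is a [4+2] cycloaddition of an alpha-oxoketene with an alkyne to a 4H-pyran-4-one.

Partner A is `CC[C:6](=[C:9]=[O:10])[C:7](C)=[O:1]`, which bears O1, C6, C7, C9 and O10, and partner B is `[CH:2]#[C:5]OC`, which bears C2 and C5. In partner A, O1 is the carbonyl oxygen on C7, and C7 also bears a methyl group. C7 is joined to C6, which bears an ethyl group, and C6 is doubly bonded to C9, the central carbon of the ketene. C9 is doubly bonded to O10. In partner B, C5 bears the methoxy group and is triply bonded to C2, which carries a hydrogen. Two bonds form, O1-C5 and C9-C2. The drawn product is a six-membered ring with one ring oxygen and a carbonyl group outside the ring.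

Which of the two bonds should form more readily? The forecaster judged C9 to be the most electrophilic site of partner A. It reasoned that the methoxy group would push electron density onto C2 and help C5 carry positive charge. The forecaster concluded that C9-C2 should lead at the transition state and that O1-C5 should lag. O1 would then need to approach only loosely, so the forecaster expected a clearly longer distance for O1-C5 than for C9-C2.

What should the climb look like? The forecaster reasoned that an electron-rich alkyne meeting a highly reactive ketene should face a low barrier. A product lying far downhill should place the transition state early, with the oxygen-carbon bond hardly formed.

How far apart are the reacting atoms at the saddle point? The optimised structure has C9-C2 measuring 2.11 Å at the transition state, and the path ends with C9-C2 measuring 1.45 Å at the product end of the path. The blind forecast of 2.05 Å for C9-C2 at the transition state is 0.06 Å shorter than the calculated value and counts as a hit.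

The oxygen end comes next, with O1-C5 measuring 2.61 Å and O1-C5 measuring 1.34 Å at the product end of the path. For this distance, the blind forecast of 2.70 Å for O1-C5 at the transition state is 0.09 Å longer than the calculated value and counts as a hit.

How much bonding do those distances carry? By bond order is meant the Wiberg bond order in the IAO basis, by charge the IAO charge, at B3LYP-D3(BJ)/def2-SVP. The saddle point has C9-C2 with a bond order of 0.31 at the transition state and O1-C5 with a bond order of 0.03. C9-C2 has covered 27% of the way to its product bond order, and O1-C5 has covered 3% of the way to its product bond order. On average the two forming bonds stand at 15% of their change in bond order. As to where the saddle point stands on the path, the blind forecast that the transition state would be early holds: the transition state is early.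

Is there any intermediate between the two bonds? In the calculation, the path runs in one stage, with a synchronicity of 0.18 at the transition state. Between the two forming bonds, C9-C2 is further along than O1-C5 at the transition state.

What happens inside the two molecules meanwhile? Partner A has C7-C6 with a bond order of 1.16 at the transition state, C6-C9 with a bond order of 1.45 and C9-O10 with a bond order of 1.93. Partner B has C5-C2 with a bond order of 2.40.

Which frontier orbitals stand nearer to each other? Partner B brings the HOMO of partner B at -6.6 eV at B3LYP-D3(BJ)/def2-SVP, and partner A brings the LUMO of partner A at -1.4 eV at B3LYP-D3(BJ)/def2-SVP. The gap from the HOMO of partner B to the LUMO of partner A at B3LYP-D3(BJ)/def2-SVP, 5.2 eV, is smaller than the gap from the HOMO of partner A to the LUMO of partner B at B3LYP-D3(BJ)/def2-SVP, 8.1 eV.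

That leaves the energies. Barriers are counted from the separated molecules; unless something else is named they are given in electronic energy, in the gas phase, at ωB97X-D/def2-SVP//B3LYP-D3(BJ)/def2-SVP. Between the two sides of the step lies a reaction energy of -80.5 kcal/mol in electronic energy between the separate, relaxed molecules of the two sides at ωB97X-D/def2-SVP//B3LYP-D3(BJ)/def2-SVP in the gas phase.

What does it cost to reach the saddle point? Both molecules must first take on their shapes at that point. The electronic distortion energy of partner A at B3LYP-D3(BJ)/def2-SVP in the gas phase, 18.9 kcal/mol, is larger than that of partner B, 5.2 kcal/mol. Against that stands an electronic interaction energy of -16.9 kcal/mol between the two distorted partners at the transition state at B3LYP-D3(BJ)/def2-SVP in the gas phase. The 18.9 kcal/mol of electronic energy to distort partner A, the 5.2 kcal/mol of electronic energy to distort partner B and the electronic interaction energy of -16.9 kcal/mol between them add up to the barrier of 7.2 kcal/mol in electronic energy above the separated molecules at B3LYP-D3(BJ)/def2-SVP in the gas phase.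

The figure for the climb on the home footing is a barrier of 11.0 kcal/mol in electronic energy above the separated molecules at ωB97X-D/def2-SVP//B3LYP-D3(BJ)/def2-SVP in the gas phase. The blind forecast of 11.0 kcal/mol for the barrier in electronic energy above the separated molecules at ωB97X-D/def2-SVP//B3LYP-D3(BJ)/def2-SVP in the gas phase is exactly the calculated value and counts as a hit. On the same geometries the more reliable ωB97M-V/def2-TZVP gives this step a barrier of 13.3 kcal/mol and a reaction energy of -72.9 kcal/mol.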